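`[CH:2]#[N+:5][S-:3].C[C:1](C)=[CH:7]c1ccoc1`

As someone who makes molecules, I begin with what sits on each reacting atom. On the alkene, C1 carries two methyl groups and no hydrogen. The other alkene carbon, C7, carries one hydrogen and a furan ring. On the other molecule, C2 carries one hydrogen and is triple-bonded to N5, which bears the formal positive charge. N5 is bonded to S3, which bears the formal negative charge and has no other bond. This small chain therefore ends in a carbon with a hydrogen on one side and a lone sulfur on the other.

The reaction as drawn is `[CH:2]#[N+:5][S-:3].C[C:1](C)=[CH:7]c1ccoc1>>C[C:1]1(C)[S:3][N:5]=[CH:2][C@@H:7]1c1ccoc1`. As drawn, from left to right, this step is a 1,3-dipolar cycloaddition of a nitrile sulfide to an alkene.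

Reading the two sides, two new bonds form: C2-C7 and S3-C1. C7-C1 drops to a single bond. C2-N5 is drawn triple on the left and double on the right. The product holds a five-membered ring made of three carbons, one nitrogen and one sulfur, with the two methyl groups on one ring carbon and the furan ring on the carbon next door.

What the drawing leaves open is where the transition state stands on the way and how high it is. One note on the figures: energies are given in electronic energy at B3LYP-D3(BJ)/def2-SVP in the gas phase, unless something else is named, and a barrier is counted from the complex of the two partners, and the bond orders are of Wiberg's kind, in the IAO basis.

Where does the transition state lie? The transition state lies at 30% of the stretch of the path in which the bonds change. Turn to C2-C7 and S3-C1 there: at 30% of the stretch of the path in which the bonds change the electronic energy at B3LYP-D3(BJ)/def2-SVP in the gas phase is 14.8 kcal/mol above the complex of the two partners, with C2-C7 at 2.17 Å (bond order 0.32), S3-C1 at 2.83 Å (0.24).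

How high is the climb to it? The climb comes out as a barrier of 14.8 kcal/mol in electronic energy above the complex of the two partners at B3LYP-D3(BJ)/def2-SVP in the gas phase. Beside it stands a barrier of 18.2 kcal/mol in electronic energy above the complex of the two partners at ωB97M-V/def2-TZVP//B3LYP-D3(BJ)/def2-SVP in the gas phase.

How far have the bonds come at that point? Judged by how far the bond changes have come at the transition state, 29% on average (under 40% early, over 60% late), the transition state is early; the per cent of the stretch says where it lies on the way, which is another measure. The path runs in one stage.

Now go on along the path and keep an eye on C2-C7 and S3-C1. At 75% of the stretch of the path in which the bonds change the electronic energy at B3LYP-D3(BJ)/def2-SVP in the gas phase is 8.5 kcal/mol below the complex of the two partners, with C2-C7 at 1.57 Å (bond order 0.91), S3-C1 at 2.43 Å (0.71). At 75% of that stretch the path is not yet at its end: the energy there lies 26.2 kcal/mol above the minimum at the product end of the path. The calculation gives a -34.7 kcal/mol reaction energy in electronic energy between the minima at the two ends of the path at B3LYP-D3(BJ)/def2-SVP in the gas phase. On the same geometries the more reliable ωB97M-V/def2-TZVP gives this step a reaction energy of -44.4 kcal/mol.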